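The first partner, `[CH2:9]=[C:4](Cl)[CH:3]=[O:2]`, carries a chlorine atom on C4, and C4 is joined to the methylene carbon C9 by a double bond and to the aldehyde carbon C3 by a single bond; C3 bears the carbonyl oxygen O2. The second partner, `[CH2:5]=[CH:6]OCC`, has an ethoxy group on C6, while C5 is an unsubstituted methylene end. In the drawn reaction, `Cl[C:4](=[CH2:9])[CH:3]=[O:2].CCO[CH:6]=[CH2:5]>>CCO[C@H:6]1[CH2:9][C:4](Cl)=[CH:3][O:2][CH2:5]1`, C9-C6 forms and O2-C5 forms. C4-C3 rises to a double bond. C9-C4 drops to a single bond, C3-O2 drops to a single bond and C6-C5 drops to a single bond. The product `CCO[C@@H:6]1[CH2:5][O:2][CH:3]=[C:4](Cl)[CH2:9]1` is a ring of six atoms with one oxygen in it, and chlorine stays on C4. At the transition state the reacting atoms form a ring of six atoms, and its shape is exo.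

The forecaster reasoned that chlorine and the conjugated carbonyl group make the four-atom partner poor in electrons and that the ethoxy group makes the vinyl ether rich in them. It reasoned that this polarisation should bring the barrier below that of a neutral cycloaddition. The forecaster thought that the carbonyl group would still have to pay for giving up its pi bond. For the reaction energy, the forecaster argued that two pi bonds would be traded for two sigma bonds, so that energy should be released.

One convention comes before any energy: the level is ωB97M-V/def2-TZVP//B3LYP-D3(BJ)/def2-SVP in the gas phase and the energies are given in electronic energy, unless something else is named; a barrier is counted from the separated molecules. For the saddle point the calculation finds a barrier of 32.1 kcal/mol in electronic energy above the separated molecules at ωB97M-V/def2-TZVP//B3LYP-D3(BJ)/def2-SVP in the gas phase. On the height of the climb, the blind forecast of 18.0 kcal/mol for the barrier in electronic energy above the separated molecules at ωB97M-V/def2-TZVP//B3LYP-D3(BJ)/def2-SVP in the gas phase was 14.1 kcal/mol too low. Across the whole step the computed result is a reaction energy in electronic energy between the separate, relaxed molecules of the two sides at ωB97M-V/def2-TZVP//B3LYP-D3(BJ)/def2-SVP in the gas phase that comes to -27.7 kcal/mol. The blind forecast of -25.0 kcal/mol for the reaction energy in electronic energy between the separate, relaxed molecules of the two sides at ωB97M-V/def2-TZVP//B3LYP-D3(BJ)/def2-SVP in the gas phase was 2.7 kcal/mol too high.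

The same saddle point can be quoted in other kinds of energy. Zero-point energy is the vibrational energy that a molecule keeps even in its lowest vibrational state. With it included, the result is a barrier of 34.2 kcal/mol in electronic energy with zero-point energy above the separated molecules at ωB97M-V/def2-TZVP//B3LYP-D3(BJ)/def2-SVP in the gas phase. The thermal terms then give a barrier of 33.2 kcal/mol in enthalpy above the separated molecules at ωB97M-V/def2-TZVP//B3LYP-D3(BJ)/def2-SVP in the gas phase. The next kind is a barrier of 47.7 kcal/mol in free energy (harmonic, 1 atm) above the separated molecules at ωB97M-V/def2-TZVP//B3LYP-D3(BJ)/def2-SVP in the gas phase. Treating the low modes differently gives a barrier of 48.1 kcal/mol in free energy (low modes after Grimme, 1 atm) above the separated molecules at ωB97M-V/def2-TZVP//B3LYP-D3(BJ)/def2-SVP in the gas phase. Changing the standard state leaves a barrier of 46.2 kcal/mol in free energy (low modes after Grimme, 1 M) above the separated molecules at ωB97M-V/def2-TZVP//B3LYP-D3(BJ)/def2-SVP in the gas phase.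

The starting point of the count is the remaining choice. The two partners can form a complex, and from it the saddle point stands at a barrier of 35.3 kcal/mol in electronic energy above the complex of the two partners at ωB97M-V/def2-TZVP//B3LYP-D3(BJ)/def2-SVP in the gas phase. At the level of the geometry, counted from the complex of the two partners the barrier in electronic energy at B3LYP-D3(BJ)/def2-SVP in the gas phase is 6.0 kcal/mol higher than counted from the separated molecules. The depth of the complex is no sharp number here: in a double-zeta basis close partners borrow each other's basis functions, and that lowers both the complex and the transition state by a few kcal/mol against the separated molecules.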